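Question: how high is the barrier of the step `CCO/[CH:6]=[CH:3]\[CH2:1][O:4][C:5]#[N:2]>>CCO[C@@H:6]([CH:3]=[CH2:1])[N:2]=[C:5]=[O:4]`, and how far does that number differ from level to level at one and the same saddle point?

Two drawn changes define the step: the new bond N2-C6 forms and O4-C1 breaks. In the reactant, C1 is bonded to O4 and to C3, C3-C6 is a double bond, and C6 carries the ethoxy group. O4 is also bonded to C5, and N2-C5 is a triple bond. In the product, C6 carries the ethoxy group, C3 and N2. C3-C6 drops to a single bond, C1-C3 rises to a double bond, and C5-O4 rises to a double bond. N2-C5, drawn triple in the reactant, is drawn double in the product, so C5 stands between two double bonds. As drawn, from left to right, this step is a [3,3]-sigmatropic rearrangement of an allylic cyanate or thiocyanate to an isocyanate or isothiocyanate.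

At the saddle point the reacting atoms form a ring of six atoms: C1, C3, C6, N2, C5 and O4. This saddle point and the minima on both sides were optimised at B3LYP-D3(BJ)/def2-SVP, and each further level is a single point on those structures. What does the step cost, and what is its reaction energy? What follows is electronic energy at B3LYP-D3(BJ)/def2-SVP in the gas phase wherever nothing else is named, with each barrier counted from the reactant at its lowest located minimum. The calculation finds a 9.8 kcal/mol barrier at B3LYP-D3(BJ)/def2-SVP in the gas phase, in electronic energy, above the reactant at its lowest located minimum. For the whole step there is a -25.6 kcal/mol reaction energy at B3LYP-D3(BJ)/def2-SVP in the gas phase, in electronic energy, between the reactant and the product, each at its lowest located minimum.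

What does B3LYP/def2-SVP give for this saddle point? On the same geometries the step has an 11.3 kcal/mol barrier at B3LYP/def2-SVP//B3LYP-D3(BJ)/def2-SVP in the gas phase, in electronic energy, above the reactant at its lowest located minimum. The whole step comes out with a -26.4 kcal/mol reaction energy at B3LYP/def2-SVP//B3LYP-D3(BJ)/def2-SVP in the gas phase, in electronic energy, between the reactant and the product, each at its lowest located minimum. Set against B3LYP-D3(BJ)/def2-SVP, B3LYP/def2-SVP//B3LYP-D3(BJ)/def2-SVP raises the barrier, counted from the reactant at its lowest located minimum, by 1.5 kcal/mol, both in electronic energy in the gas phase.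

With another basis set, what does B3LYP/6-31G(d) give? Here the step has a 10.3 kcal/mol barrier at B3LYP/6-31G(d)//B3LYP-D3(BJ)/def2-SVP in the gas phase, in electronic energy, above the reactant at its lowest located minimum. Its energy balance is a -24.4 kcal/mol reaction energy at B3LYP/6-31G(d)//B3LYP-D3(BJ)/def2-SVP in the gas phase, in electronic energy, between the reactant and the product, each at its lowest located minimum. Set against B3LYP-D3(BJ)/def2-SVP, B3LYP/6-31G(d)//B3LYP-D3(BJ)/def2-SVP moves the barrier, counted from the reactant at its lowest located minimum, by 0.5 kcal/mol, which counts as about the same, both in electronic energy in the gas phase.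

And with B3LYP-D3(BJ)/def2-TZVP, whose name differs from that of the geometry's own level in the basis set alone? On those geometries the step has a 7.5 kcal/mol barrier at B3LYP-D3(BJ)/def2-TZVP//B3LYP-D3(BJ)/def2-SVP in the gas phase, in electronic energy, above the reactant at its lowest located minimum. For the whole step the calculation yields a -25.1 kcal/mol reaction energy at B3LYP-D3(BJ)/def2-TZVP//B3LYP-D3(BJ)/def2-SVP in the gas phase, in electronic energy, between the reactant and the product, each at its lowest located minimum. Set against B3LYP-D3(BJ)/def2-SVP, B3LYP-D3(BJ)/def2-TZVP//B3LYP-D3(BJ)/def2-SVP lowers the barrier, counted from the reactant at its lowest located minimum, by 2.3 kcal/mol, both in electronic energy in the gas phase.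

What remains is PBE0-D3(BJ)/def2-SVP, which carries the basis set of the geometry's own level under another functional. The step stands at a 12.8 kcal/mol barrier at PBE0-D3(BJ)/def2-SVP//B3LYP-D3(BJ)/def2-SVP in the gas phase, in electronic energy, above the reactant at its lowest located minimum. Its energy balance is a -27.4 kcal/mol reaction energy at PBE0-D3(BJ)/def2-SVP//B3LYP-D3(BJ)/def2-SVP in the gas phase, in electronic energy, between the reactant and the product, each at its lowest located minimum. Set against B3LYP-D3(BJ)/def2-SVP, PBE0-D3(BJ)/def2-SVP//B3LYP-D3(BJ)/def2-SVP raises the barrier, counted from the reactant at its lowest located minimum, by 3.0 kcal/mol, both in electronic energy in the gas phase.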